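Look at what hangs on the reacting carbons in `FC(F)(F)[C:9](COC/[CH:6]=[CH:8]/[CH:3]=[CH2:1])=[CH2:2]>>FC(F)(F)[C@:9]12COC[C@@H:6]1[CH:8]=[CH:3][CH2:1][CH2:2]2`. C9 carries the trifluoromethyl group and a methylene of the tether, and its partner C2 is a bare terminal methylene. C6 carries the other tether methylene, and C1 at the far end of the diene is also a terminal methylene. Between C6 and C9 the tether runs through three atoms: methylene, ether oxygen, methylene. The step drawn here, read from left to right, is an intramolecular Diels-Alder reaction. Bonds C1-C2 and C6-C9 form, C3-C8 rises to a double bond, and C1-C3, C8-C6 and C2-C9 each drops to a single bond. The product `FC(F)(F)[C@@]12CCC=C[C@H]1COC2` has a six-membered carbon ring fused to a five-membered ring holding the oxygen.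

The forecaster reasoned that the strongly withdrawing trifluoromethyl group should make the alkene a better partner for the unactivated diene. It expected the short tether to push back by forcing a compact arrangement on the reacting carbons. It also expected the quaternary carbon at C9 to add to that cost. The forecaster judged the barrier from a balance of these effects. The forecaster reasoned that trading two pi bonds for two sigma bonds should be strongly favourable. It expected lost diene conjugation, the fused ether ring and the quaternary carbon to temper that gain.

One convention comes ahead of the energies: what follows is electronic energy at ωB97M-V/def2-TZVP on geometries from B3LYP-D3(BJ)/def2-SVP in the gas phase, with each barrier counted from the reactant at its lowest located minimum, wherever nothing else is named. The climb to the saddle point comes out as a 26.8 kcal/mol barrier at ωB97M-V/def2-TZVP//B3LYP-D3(BJ)/def2-SVP in the gas phase, in electronic energy, above the reactant at its lowest located minimum. The blind forecast of 24.0 kcal/mol for the barrier in electronic energy above the reactant at its lowest located minimum at ωB97M-V/def2-TZVP//B3LYP-D3(BJ)/def2-SVP in the gas phase was 2.8 kcal/mol too low.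

A barrier also depends on the kind of energy quoted. With zero-point energy included, the step shows a 27.4 kcal/mol barrier at ωB97M-V/def2-TZVP//B3LYP-D3(BJ)/def2-SVP in the gas phase, in electronic energy with zero-point energy, above the reactant at its lowest located minimum. The enthalpy of activation is the heat it takes, at constant pressure, to bring the reactant up to the saddle point. Here the calculation has a 26.1 kcal/mol barrier at ωB97M-V/def2-TZVP//B3LYP-D3(BJ)/def2-SVP in the gas phase, in enthalpy, above the reactant at its lowest located minimum. Free energy brings a 30.6 kcal/mol barrier at ωB97M-V/def2-TZVP//B3LYP-D3(BJ)/def2-SVP in the gas phase, in free energy (harmonic, 1 atm), above the reactant at its lowest located minimum. The treatment of the low modes gives a 29.4 kcal/mol barrier at ωB97M-V/def2-TZVP//B3LYP-D3(BJ)/def2-SVP in the gas phase, in free energy (low modes after Grimme, 1 atm), above the reactant at its lowest located minimum. Go to the other standard state and the step shows a 30.6 kcal/mol barrier at ωB97M-V/def2-TZVP//B3LYP-D3(BJ)/def2-SVP in the gas phase, in free energy (harmonic, 1 M), above the reactant at its lowest located minimum. The matching low-mode figure is a 29.4 kcal/mol barrier at ωB97M-V/def2-TZVP//B3LYP-D3(BJ)/def2-SVP in the gas phase, in free energy (low modes after Grimme, 1 M), above the reactant at its lowest located minimum.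

The zero can move too. The minimum at the reactant end of the path is a starting point of its own. Counted from there, the step has a 21.4 kcal/mol barrier at ωB97M-V/def2-TZVP//B3LYP-D3(BJ)/def2-SVP in the gas phase, in electronic energy, above the minimum at the reactant end of the path.

Now to where the step leads. The step has a -31.9 kcal/mol reaction energy at ωB97M-V/def2-TZVP//B3LYP-D3(BJ)/def2-SVP in the gas phase, in electronic energy, between the reactant and the product, each at its lowest located minimum. On the overall energy, the blind forecast of -33.0 kcal/mol for the reaction energy in electronic energy between the reactant and the product, each at its lowest located minimum at ωB97M-V/def2-TZVP//B3LYP-D3(BJ)/def2-SVP in the gas phase was 1.1 kcal/mol too low, which counts as a hit. The path has a -37.2 kcal/mol reaction energy at ωB97M-V/def2-TZVP//B3LYP-D3(BJ)/def2-SVP in the gas phase, in electronic energy, between the minima at the two ends of the path. The calculation also has a -34.1 kcal/mol reaction energy at B3LYP-D3(BJ)/def2-SVP in the gas phase, in electronic energy, between the minima at the two ends of the path.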